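A ketene group stands at one end of this chain and a pyridine ring at the other: `O=[C:5]=[CH:2]/[CH:6]=[CH:3]\[CH:4]=[CH:7]\c1ccccn1>>O=[C:5]1[CH:2]=[CH:6][CH:3]=[CH:4][C@@H:7]1c1ccccn1`. As drawn, from left to right, this step is a six-electron ring closure of a dienylketene to a cyclohexa-2,4-dienone.

C5 is the ketene carbon: it holds the oxygen by a double bond, carries a second double bond to C2, and bears no hydrogen. C2 bears one hydrogen and is linked by a single bond to C6. C6 and C3 share a double bond, drawn cis: C2 and C4 lie on the same side of it. C3 and C4 are joined by a single bond. C4 and C7 share the next double bond of the chain, drawn trans: C3 and the pyridine ring lie on opposite sides of it. C6, C3 and C4 each bear one hydrogen. C7 bears one hydrogen and the pyridine ring, attached through the ring carbon next to the nitrogen. No bond to that nitrogen changes.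

The two ends of the chain meet: C5-C7 forms, the one new bond of the step, and no bond breaks. Along the chain, the bonds trade order. C5-C2 drops to a single bond, C6-C3 drops to a single bond, and C4-C7 drops to a single bond. C2-C6 rises to a double bond, and C3-C4 rises to a double bond. The carbon-oxygen double bond and the bonds of the pyridine ring stay as drawn.

New in the product is a ring of six carbons. C5-C7 closes it. C5 is now a ketone carbon, and C7 is now a saturated ring carbon bearing hydrogen and the pyridine ring, a stereocentre as drawn.

Both barriers count from the reactant at its lowest located minimum, at B3LYP-D3(BJ)/def2-SVP, with geometries and harmonic frequencies of that level, as an ideal gas at 298.15 K and 1 atm; in this class one molecule passes through the saddle point. From electronic to Gibbs free energy a barrier adds three changes: zero-point energy, thermal enthalpy, and entropy times minus the temperature. A correction of +1.4 kcal/mol leads from 10.9 kcal/mol in electronic energy to 12.3 kcal/mol in free energy. By itself the entropy term is +2.4 kcal/mol: on one molecule's way to the saddle point, translation and nearly all rotation stay as they were. 66 reactions of the class are counted: their median correction is +1.3 kcal/mol, and four of five run from +0.7 kcal/mol to +2.1 kcal/mol; here it lies inside that range. Adding 1.3 kcal/mol to the electronic barrier of each of these reactions gave the one in free energy to within 0.8 kcal/mol in at least four cases in five: the margin to keep. Here: 10.9 kcal/mol plus 1.3 kcal/mol makes 12.2 kcal/mol, against 12.3 kcal/mol computed: 0.1 kcal/mol apart, inside the margin.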